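`C[N+:5](=[NH:9])[NH-:2].[CH2:1]=[CH2:8]`

The ring of reacting atoms at the saddle point has five members, N5, N9, C1, C8 and N2, and the reaction that builds it is `C[N+:5](=[NH:9])[NH-:2].[CH2:1]=[CH2:8]>>C[N:5]1[NH:9][CH2:1][CH2:8][NH:2]1`. Start with the left-hand partner. It is a chain of three nitrogens with N5 in the middle. N5 carries the methyl group and the formal plus charge. N9 is joined to N5 by a double bond and carries one hydrogen. N2 is joined to N5 by a single bond and carries one hydrogen and the formal minus charge. So the chain ends in a nitrogen on each side, and these two ends are the atoms that take on new partners. The right-hand partner is ethylene: two methylene ends, C1 and C8, joined by a double bond, with no substituent on either carbon.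

Now read across the arrow. The product is a neutral saturated ring of five atoms, drawn with N5 joined to N9 and N2, N9 joined to C1, C1 joined to C8, and C8 joined to N2. Two bonds form, N9-C1 and N2-C8, and the ring closes through them. No hydrogen moves: N9 and N2 carry one hydrogen each on both sides of the arrow, and C1 and C8 carry two each. The methyl group stays on N5. Both formal charges are gone in the product, and so are the double bonds of both partners. As drawn, N9 and N2 are alike in the product, each a ring nitrogen with one hydrogen, and C1 and C8 are alike as methylene groups. That leaves one question the drawing cannot answer: how high is the pass between the complex of the two partners and this ring?

No structure was relaxed in a solvent: each number there rests on single points at the gas-phase geometries and is set against the gas phase; energies are electronic, at B3LYP-D3(BJ)/def2-SVP, the barrier counted from the complex of the two partners; 0.5 kcal/mol or less counts as about the same. The calculation gives the ring closure a barrier of 15.0 kcal/mol in the gas phase. Acetonitrile raises the barrier by 1.3 kcal/mol in the conductor-like model and raises it by 0.3 kcal/mol in SMD: the second counts as about the same as in the gas phase. Toluene raises the barrier by 0.7 kcal/mol in the conductor-like model and lowers it by 0.3 kcal/mol in SMD: the second counts as about the same as in the gas phase. Acetonitrile leaves the barrier 0.6 kcal/mol above where toluene leaves it, both in the conductor-like model. The charges are IAO charges. The labelled atoms are the nitrogens N5, N9 and N2 and the carbons C1 and C8: N9-C1 forms, N2-C8 forms, N9-N5 drops to a single bond, and C1-C8 drops to a single bond. The labelled atoms bear 0.31 e less charge, whatever its sign, at the transition state than at the reactant end of the path. Take 100 steps computed alike whose labelled atoms bear over 0.10 e less charge, signs aside, at the transition state: acetonitrile in the conductor-like model lowers the barrier in 31 of them, leaves it about the same in 36 and raises it in 33; this step is among the 33 with the higher barrier; in SMD acetonitrile leaves this step's barrier about the same.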